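`Fc1ccc([C:4]#[N+:5][O-:1])cc1.C[C:9]#[CH:2]>>C[c:9]1[o:1][n:5][c:4](-c2ccc(F)cc2)[cH:2]1`

`Fc1ccc([C:4]#[N+:5][O-:1])cc1.C1CC1[C:9]#[CH:2]>>Fc1ccc(-[c:4]2[n:5][o:1][c:9](C3CC3)[cH:2]2)cc1`

The pair shown is made of two reactions of a single class: from left to right as drawn, a 1,3-dipolar cycloaddition of a nitrile oxide to an alkyne each time.

Both left-hand sides hold the same nitrile oxide, `[O-:1][N+:5]#[C:4]c1ccc(F)cc1`, in which C4 bears a para-fluorophenyl ring and is triply bonded to N5, and N5 is singly bonded to O1; N5 carries a positive formal charge and O1 a negative one. Its partner in the methyl member is the alkyne `[CH:2]#[C:9]C`, and in the cyclopropyl member the alkyne `[CH:2]#[C:9]C1CC1`; each has a triple bond C2-C9, with a hydrogen on C2. Each right-hand side is a single molecule, `C[c:9]1[cH:2][c:4](-c2ccc(F)cc2)[n:5][o:1]1` in the methyl member and `Fc1ccc(-[c:4]2[cH:2][c:9](C3CC3)[o:1][n:5]2)cc1` in the cyclopropyl member, built on a five-membered ring of O1, N5, C4, C2 and C9 and free of formal charges. That ring has two bonds that the left-hand side lacks: C4-C2 and O1-C9. C4-N5 and C2-C9, triple on the left-hand side, are double bonds of the ring on the right-hand side. No pair of atoms bonded on the left-hand side is left without a bond on the right-hand side. The one group changed is the substituent on C9: a methyl group in the methyl member, a cyclopropyl group in the cyclopropyl member. On both sides it stands directly on C9, an atom whose bonds change: on the left-hand side an alkyne carbon, on the right-hand side the ring carbon bonded to O1 and C2.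

Structures are not part of the comparison: reactants and products are the gas-phase ones in both media; only the medium changes; the reaction energies stay electronic and at B3LYP-D3(BJ)/def2-SVP; right-hand side less left-hand side, taken between the separate, relaxed molecules of the two sides: that is either member's reaction energy; reaction energies are ranked with their signs, the more negative being the lower, and not ranked at 1.0 kcal/mol or less apart. For the reaction energy in the gas phase the calculation returns -82.0 kcal/mol for the methyl member and -83.4 kcal/mol for the cyclopropyl member: a difference of 1.4 kcal/mol, and the cyclopropyl member lies lower. In a conductor-like polarizable continuum model of toluene the reaction energy of the methyl member is -81.0 kcal/mol and that of the cyclopropyl member -82.3 kcal/mol, so that the cyclopropyl member lies 1.3 kcal/mol lower. On paper, the cyclopropyl member's reaction forwards and the methyl member's backwards add up to an exchange, whose energy is the cyclopropyl member's reaction energy less the methyl member's. On going from the gas phase to the conductor-like model of toluene the reaction energy of the methyl member shifts by +1.0 kcal/mol, the one of the cyclopropyl member by +1.1 kcal/mol; the difference between the two changes by 0.1 kcal/mol, from -1.4 kcal/mol to -1.3 kcal/mol. For 101 pairs from 82 reactions of the class, 0.2 kcal/mol is the median size of a difference's change, 1.2 kcal/mol that of a reaction energy's shift; in eight pairs out of ten the change is 0.5 kcal/mol or less; for the 61 pairs that can be ranked in the gas phase, the ranking in the conductor-like model of toluene is the same in 58, reversed in none and too close to call in 3; this pair is part of that count. If a further pair from the class is to be judged, take the difference in the conductor-like model of toluene to be its value in the gas phase: within 0.5 kcal/mol of that value eight times out of ten; of the 61 ranked pairs the ranking survives in 58; the 0.2 kcal/mol of a difference compares with 1.2 kcal/mol for a reaction energy on its own: at least double; agreement between the two settings is counted; the accuracy of the continuum model is a separate matter. Held against that rule, this pair's difference changes by 0.1 kcal/mol, within the rule's 0.5 kcal/mol; and the cyclopropyl member keeps the lower reaction energy from the gas phase to the conductor-like model of toluene.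

How often such an estimate holds was counted on some computed cases of the class; for further cases it may hold less often.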